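In the diazo ketone `O=[C:8]([CH:5]=[N+:3]=[N-:4])[CH2:9]CC1CCCC1`, the carbonyl carbon C8 carries the oxygen and two carbon neighbours: C5 and the methylene carbon C9. C5 bears one hydrogen and the diazo group, whose inner nitrogen N3 has a formal positive charge and whose terminal nitrogen N4 has a formal negative charge. C9 is joined to a second methylene group, and that group is joined to a five-membered carbon ring. The step as drawn reads `O=[C:8]([CH:5]=[N+:3]=[N-:4])[CH2:9]CC1CCCC1>>[N:4]#[N:3].O=[C:8]=[CH:5][CH2:9]CC1CCCC1`. As drawn, from left to right, this step is a Wolff rearrangement. The products are dinitrogen `[N:4]#[N:3]`, which holds N3 and N4, and the ketene `O=[C:8]=[CH:5][CH2:9]CC1CCCC1`, which holds the carbon skeleton and the oxygen. On the product side, C9-C5 is the new bond: C9 passes from C8 to C5. C9-C8 breaks, and C5-N3 breaks. C8-C5, a single bond in the reactant, rises to a double bond. N3-N4, drawn double in the reactant, is a triple bond in dinitrogen. In the ketene, C5 bears C9 in place of N3, and C8 has C5 as its one carbon neighbour. Neither product carries a formal charge on any atom.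

The comparison is of electronic energies in the gas phase; both levels are run on one set of geometries, from B3LYP-D3(BJ)/def2-SVP; a reaction energy is the difference between the separate, relaxed molecules of the two sides. This step's reaction energy is -21.5 kcal/mol at B3LYP-D3(BJ)/def2-SVP and -32.4 kcal/mol at ωB97M-V/def2-TZVP: a shift of -10.9 kcal/mol. For this class (110 counted steps), the shift has its median at -11.2 kcal/mol; -12.1 kcal/mol to -10.9 kcal/mol holds eight of ten; this step is among those counted and lies at the upper end of that span. For a further step of this class, its reaction energy at B3LYP-D3(BJ)/def2-SVP less 11.2 kcal/mol stands for the one at ωB97M-V/def2-TZVP, give or take 0.9 kcal/mol, as far as that span reaches from the median; such a margin covers the move from one level to the other and says nothing of the error left at the second. This step by the rule: -21.5 kcal/mol less 11.2 kcal/mol comes to -32.7 kcal/mol; the calculation at ωB97M-V/def2-TZVP has -32.4 kcal/mol; the difference, 0.3 kcal/mol, is inside the margin.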